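`[CH:7]#[N+:3][S-:5].C[C:8](C)=[CH:4]c1ccncc1>>C[C:8]1(C)[CH:7]=[N:3][S:5][C@H:4]1c1ccncc1`

`[CH:7]#[N+:3][S-:5].C[C:8](C)=[CH:4]CC#N>>C[C:8]1(C)[CH:7]=[N:3][S:5][C@@H:4]1CC#N`

Taken from left to right as drawn, each of the two reactions is a 1,3-dipolar cycloaddition of a nitrile sulfide to an alkene.

Common to both reactions is the nitrile sulfide on the left-hand side: C7 bears one hydrogen and a triple bond to N3, S5 is bound to N3, and the formal positive charge stands on N3, the negative one on S5. Beside it stands an alkene whose double bond C8-C4 joins a C8 carrying two methyl groups to a C4 carrying one hydrogen and one other group. The right-hand side is in each case a single uncharged molecule, a five-membered ring running C7, N3, S5, C4, C8. Two bonds form, C7-C8 and S5-C4, and these close the ring. No bond between two atoms is lost outright: C7-N3 drops to a double bond and C8-C4 drops to a single bond. The one group that is changed is the other group on C4: a 4-pyridyl group, bound through a ring carbon, in the 4-pyridyl member, and a cyanomethyl group, bound through its methylene carbon, in the cyanomethyl member. On the left-hand side this group sits directly on an alkene carbon whose bonds change; on the right-hand side it sits on that same atom, now the ring carbon between S5 and C8.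

Structures are not part of the comparison: reactants and products are those optimised at B3LYP-D3(BJ)/def2-SVP for both levels; only the level changes; the reaction energies stay electronic and in the gas phase; right-hand side less left-hand side, taken between the separate, relaxed molecules of the two sides: that is either member's reaction energy; which member has the lower, that is the more negative, reaction energy is said only for differences above 1.0 kcal/mol.

At M06-2X/def2-TZVP the 4-pyridyl member shows a reaction energy of -44.9 kcal/mol, the cyanomethyl member one of -47.3 kcal/mol: the cyanomethyl member is lower in reaction energy by 2.4 kcal/mol.

The reaction energies at ωB97M-V/def2-TZVP are -50.9 kcal/mol (the 4-pyridyl member) and -52.1 kcal/mol (the cyanomethyl member): the cyanomethyl member is lower in reaction energy by 1.2 kcal/mol.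

The difference, the cyanomethyl member's reaction energy less the 4-pyridyl member's, is itself a reaction energy: that of a formal exchange, the cyanomethyl member's reaction run forwards and the 4-pyridyl member's run backwards.

As the level changes, the 4-pyridyl member's reaction energy shifts by -6.0 kcal/mol, the cyanomethyl member's by -4.8 kcal/mol; the difference between the two changes by 1.2 kcal/mol, from -2.4 kcal/mol to -1.2 kcal/mol.

Within the class (1,143 counted pairs from 638 reactions), one reaction energy shifts by 6.0 kcal/mol and a pair's difference by 0.4 kcal/mol (median sizes); in eight pairs out of ten the difference changes by 0.8 kcal/mol at most; 896 pairs can be ranked at M06-2X/def2-TZVP, and at ωB97M-V/def2-TZVP the ranking is unchanged in 829, reversed in none and lost, as too close, in 67; this pair is one of the pairs counted for the class.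

On a further pair from this class, carry the difference at M06-2X/def2-TZVP over unchanged; eight times out of ten the difference at ωB97M-V/def2-TZVP lies within 0.8 kcal/mol of that; of the 896 ranked pairs the ranking survives in 829; for a single reaction energy the median shift is 6.0 kcal/mol: at least twice a difference's 0.4 kcal/mol; the accuracy of either level is not what these counts test.

In this pair the difference changes by 1.2 kcal/mol, outside the rule's 0.8 kcal/mol; the ranking is the same both times: the cyanomethyl member lies lower at M06-2X/def2-TZVP and at ωB97M-V/def2-TZVP.

How often such an estimate holds was counted on some computed cases of the class; for further cases it may hold less often.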